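The bonds to be made and broken can be read from the labels of `Br[c:2]1o[cH:5][cH:3][cH:7]1.Fc1cccc([CH:6]=[O:4])c1>>Fc1cccc([C@H:6]2[C@:2]3(Br)O[C@@H:5]([CH:3]=[CH:7]3)[O:4]2)c1`: C2-C6 and C5-O4 form, and no pair of atoms loses its link outright. C2 carries the bromine and C6 is the aldehyde carbon, so the new carbon-carbon bond joins a ring carbon beside the ring oxygen to the carbonyl carbon. C5, the other carbon beside the ring oxygen, takes up the carbonyl oxygen O4. C6-O4 drops to a single bond. C2-C7 and C3-C5 each drop to a single bond, and C7-C3 rises to a double bond. In the product the ring oxygen bridges C2 and C5, and a new five-membered ring runs through C2, C6, O4, C5 and that oxygen.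

As drawn, from left to right, this step is a hetero-Diels-Alder reaction of a diene with a heterodienophile.

The saddle point and the minima on both sides were optimised at B3LYP-D3(BJ)/def2-SVP, and every other level in this discussion is a single point on those structures. At the saddle point the reacting atoms form a ring of six atoms, and the transition state is endo. How high is the barrier at the geometry's own level, what does each other level give for this saddle point, and what energy does each assign to the whole step?

The setting, unless another is named: electronic energy, B3LYP-D3(BJ)/def2-SVP, the gas phase, with a barrier measured from the separated molecules. The geometry's own level gives a 22.3 kcal/mol barrier at B3LYP-D3(BJ)/def2-SVP in the gas phase, in electronic energy, above the separated molecules. The first single point gives a 30.1 kcal/mol barrier at B3LYP/6-31G(d)//B3LYP-D3(BJ)/def2-SVP in the gas phase, in electronic energy, above the separated molecules. The second, which keeps that basis set, gives a 20.9 kcal/mol barrier at B3LYP-D3(BJ)/6-31G(d)//B3LYP-D3(BJ)/def2-SVP in the gas phase, in electronic energy, above the separated molecules. The third, which returns to the basis set of the geometry and takes another functional, gives an 18.4 kcal/mol barrier at PBE0-D3(BJ)/def2-SVP//B3LYP-D3(BJ)/def2-SVP in the gas phase, in electronic energy, above the separated molecules.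

Now the energy of the whole step. The geometry's own level returns a reaction energy of 6.3 kcal/mol at B3LYP-D3(BJ)/def2-SVP in the gas phase, in electronic energy, between the separate, relaxed molecules of the two sides. The three single points, in the same order, return a reaction energy of 13.4 kcal/mol at B3LYP/6-31G(d)//B3LYP-D3(BJ)/def2-SVP in the gas phase, in electronic energy, between the separate, relaxed molecules of the two sides, then a reaction energy of 3.9 kcal/mol at B3LYP-D3(BJ)/6-31G(d)//B3LYP-D3(BJ)/def2-SVP in the gas phase, in electronic energy, between the separate, relaxed molecules of the two sides, and finally a reaction energy of -1.3 kcal/mol at PBE0-D3(BJ)/def2-SVP//B3LYP-D3(BJ)/def2-SVP in the gas phase, in electronic energy, between the separate, relaxed molecules of the two sides.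

What remains is to place each barrier of this one saddle point beside that of the geometry's own level. For the first single point, set against B3LYP-D3(BJ)/def2-SVP, B3LYP/6-31G(d)//B3LYP-D3(BJ)/def2-SVP raises the barrier, counted from the separated molecules, by 7.8 kcal/mol; both barriers are in electronic energy in the gas phase. For the second, set against B3LYP-D3(BJ)/def2-SVP, B3LYP-D3(BJ)/6-31G(d)//B3LYP-D3(BJ)/def2-SVP lowers the barrier, counted from the separated molecules, by 1.4 kcal/mol; both barriers are in electronic energy in the gas phase. For the third, set against B3LYP-D3(BJ)/def2-SVP, PBE0-D3(BJ)/def2-SVP//B3LYP-D3(BJ)/def2-SVP lowers the barrier, counted from the separated molecules, by 3.9 kcal/mol; both barriers are in electronic energy in the gas phase.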